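Exam question: for the step `CO/[C:8](=[N:5]\C)[N-:3][N+:7]#[C:2]c1ccc(F)cc1>>CO[c:8]1[n:5](C)[c:2](-c2ccc(F)cc2)[n:7][n:3]1`, how high is the barrier at each of four levels of theory on one set of optimised structures, and how far does the number differ from level to level?

Start with the groups on and next to the reacting atoms. C2 carries a para-fluorophenyl group and is triply bonded to N7, which bears the formal positive charge. N7 is bonded to N3, which bears the formal negative charge. N3 is bonded to C8, and C8 carries a methoxy group and a double bond to N5, which in turn carries a methyl group. C2 and N5 are the two ends of this chain, so a bond between them closes a ring. The product ring has five atoms: C2, N7, N3, C8 and N5. C2-N5 is the new bond. As the product is drawn, N3-C8 rises to a double bond, C2-N7 drops to a double bond and C8-N5 drops to a single bond, and the formal charges are gone. As drawn, from left to right, this step is a ring closure of an N-imidoyl nitrile imine to a 4H-1,2,4-triazole.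

The saddle point and the minima on both sides were optimised at B3LYP-D3(BJ)/def2-SVP in the gas phase, and every other level is a single point on those geometries. Three things remain open. How high is the barrier at each level? What is the reaction energy at each level? And how large is the shift of each barrier against the level of the geometry?

Energies are given in electronic energy at B3LYP-D3(BJ)/def2-SVP in the gas phase and a barrier is counted from the reactant at its lowest located minimum, unless something else is named. The calculation gives the closure of C2-N5 a 5.6 kcal/mol barrier above the reactant at its lowest located minimum, in electronic energy at B3LYP-D3(BJ)/def2-SVP in the gas phase. Taking the single points one after another, the first gives the step a 7.2 kcal/mol barrier above the reactant at its lowest located minimum, in electronic energy at B3LYP/def2-SVP//B3LYP-D3(BJ)/def2-SVP in the gas phase. The second, with another basis set, assigns it a 5.7 kcal/mol barrier above the reactant at its lowest located minimum, in electronic energy at B3LYP-D3(BJ)/def2-TZVP//B3LYP-D3(BJ)/def2-SVP in the gas phase. The third, with another functional and another basis set, assigns it a 6.4 kcal/mol barrier above the reactant at its lowest located minimum, in electronic energy at M06-2X/6-31G(d)//B3LYP-D3(BJ)/def2-SVP in the gas phase.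

Now the reaction energies, in the same order of levels. For the whole step, the level of the geometry gives a -51.0 kcal/mol reaction energy between the reactant and the product, each at its lowest located minimum, in electronic energy at B3LYP-D3(BJ)/def2-SVP in the gas phase. The first single point yields a -48.3 kcal/mol reaction energy between the reactant and the product, each at its lowest located minimum, in electronic energy at B3LYP/def2-SVP//B3LYP-D3(BJ)/def2-SVP in the gas phase. The second yields a -49.1 kcal/mol reaction energy between the reactant and the product, each at its lowest located minimum, in electronic energy at B3LYP-D3(BJ)/def2-TZVP//B3LYP-D3(BJ)/def2-SVP in the gas phase. The third yields a -58.2 kcal/mol reaction energy between the reactant and the product, each at its lowest located minimum, in electronic energy at M06-2X/6-31G(d)//B3LYP-D3(BJ)/def2-SVP in the gas phase.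

That leaves the shifts of the barrier, again level by level. Going from B3LYP-D3(BJ)/def2-SVP to B3LYP/def2-SVP//B3LYP-D3(BJ)/def2-SVP, in electronic energy in the gas phase, raises the barrier, counted from the reactant at its lowest located minimum, by 1.6 kcal/mol. For the second single point, going from B3LYP-D3(BJ)/def2-SVP to B3LYP-D3(BJ)/def2-TZVP//B3LYP-D3(BJ)/def2-SVP, in electronic energy in the gas phase, moves the barrier, counted from the reactant at its lowest located minimum, by 0.1 kcal/mol: the two values count as about the same. For the third, going from B3LYP-D3(BJ)/def2-SVP to M06-2X/6-31G(d)//B3LYP-D3(BJ)/def2-SVP, in electronic energy in the gas phase, moves the barrier, counted from the reactant at its lowest located minimum, by 0.8 kcal/mol: the two values count as about the same. Outside that comparison, ωB97M-V/def2-TZVP, which benchmarks usually find more accurate, gives this step a reaction energy of -58.6 kcal/mol on the same geometries.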